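What could the forecaster see, and what was hidden from it? It saw the drawn structures, the alkene `C/[CH:2]=[CH:6]/C` and the amide `C[NH:1][CH:4]=O`, the single product `C[C@H:2]([CH:4]=O)[C@H:6](C)[NH:1]C`, and the list of bonds that change. It saw no number of the calculation.

The drawings alone say this much. C4-C2 forms and N1-C6 forms, while N1-C4 breaks. C2-C6 drops to a single bond. The four reacting atoms C2, C6, N1 and C4 make up a ring of four atoms at the saddle point.

What did the forecaster make of that? The forecaster reasoned that three bonds would change at once in a tight four-centre arrangement with no catalyst to help. It reasoned that such an arrangement should be costly. The forecaster argued that the lone pair on nitrogen would strengthen the amide bond, so that stretching it should cost a great deal. The forecaster judged that the product would gain nothing much over the reactants, so that the energy balance should give no help. A very high barrier was therefore expected. For the geometry, the forecaster expected the new carbon-carbon contact to be long yet engaged. It reasoned that the amide bond should be strongly stretched, because that bond would have to be largely disrupted beforehand. The forecaster pictured both new bonds partly made and the old one partly gone, and it concluded that the transition state would be central.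

What has to be known next is the geometry of the saddle point. The calculation gives C4-C2 at 1.90 Å and N1-C6 at 2.05 Å and N1-C4 at 1.58 Å at the transition state. How far has each bond changed there? A convention is needed for that: the charges are IAO charges and the bond orders are of Wiberg's kind, in the IAO basis, at B3LYP-D3(BJ)/def2-SVP on the data set's geometries. On the new carbon-carbon bond, C4-C2 has made 51% of its change in bond order at the transition state. On the two bonds at nitrogen, N1-C6 has made 38% of its change in bond order, and N1-C4 has made 36% of its change in bond order. The calculation also gives C2-C6 with a bond order of 1.26. Averaged, on average the three forming and breaking bonds stand at 42% of their change in bond order.

How high is the climb, and in which terms? The convention is this: what follows is electronic energy at B3LYP-D3/TZVP in the gas phase wherever nothing else is named, with each barrier counted from the separate reactants, each as the data set optimised it on its own. The energies are the RGD1 data set's own, at B3LYP-D3/TZVP; the set assigned the saddle point to this reaction with a trained classifier and reports no path followed from it at a DFT level; bond orders and charges are ours, at B3LYP-D3(BJ)/def2-SVP on the data set's geometries. The calculation gives a barrier of 57.4 kcal/mol in electronic energy at B3LYP-D3/TZVP in the gas phase (above the separate reactants, each as the data set optimised it on its own). What does the product side offer in return? The calculation gives a reaction energy of 2.4 kcal/mol in electronic energy at B3LYP-D3/TZVP in the gas phase (between the molecules of the two sides, each as the data set optimised it on its own). For the way back it gives a reverse barrier of 55.0 kcal/mol in electronic energy at B3LYP-D3/TZVP in the gas phase (above the product as the data set optimised it on its own).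

Now the guesses, one at a time. On the barrier: the blind forecast of 60.0 kcal/mol for the barrier in electronic energy at B3LYP-D3/TZVP in the gas phase (above the separate reactants, each as the data set optimised it on its own) came out 2.6 kcal/mol too high. On the new carbon-carbon bond: the blind forecast of 2.10 Å for C4-C2 at the transition state came out 0.20 Å too long. On the amide bond: the forecast of 1.90 Å for N1-C4 came out 0.32 Å too long. On the look of the saddle point: the blind forecast that the transition state would be central holds: this is a central transition state.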